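The forecaster's first thought on seeing `c1([c:2](c(C)nc2n1nc(c2-c1c(cc(nc1)N(C)C)C)C)[Cl:8])N(CCC)CCC.c1[n-:3]ccc1>>n12nc(c(-c3c(cc(N(C)C)nc3)C)c2nc([c:2](c1N(CCC)CCC)-[n:3]1cccc1)C)C.[Cl-:8]` was that C2 should be poorly activated. The step is an attack by an anion on an aromatic carbon that carries a halogen. In the substrate, C2 belongs to a six-membered ring fused to a five-membered ring. It bears Cl8 and stands between a carbon with the dipropylamino group and a carbon with a methyl group. The pyrrolide carries its negative charge on N3. Two bonds change: C2-N3 forms and C2-Cl8 breaks.

The forecaster reasoned that C2 stands beta to the ring nitrogens. It argued that charge arriving on attack could not flow directly onto a pyridine-like nitrogen and would go mainly to the two neighbouring carbons. It judged that the dipropylamino group and the methyl group on those carbons would both donate electrons. It expected the pyrazole portion and the aminopyridyl substituent to make the ring less electrophilic as well. The forecaster thought that the two groups beside C2 would obstruct the approach. It pictured the dipropylamino group twisting and the pyrrolide ring standing roughly perpendicular to the ring plane. The forecaster judged the pyrrolide a soft delocalised anion that would gain only modest driving force. It expected the partners to sit low in energy before attack in the gas phase, held by ion-dipole contacts. It concluded that each of these points would push the barrier up. The forecaster reasoned that poor ring stabilisation would leave C2-Cl8 clearly stretched at the saddle point. It expected C2-N3 to stand moderately longer there than the finished bond.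

Geometries and energies were produced by a neural network potential named OrbMol v2. Barriers count from the partners' complex, as gas-phase electronic energy. For the step as drawn, the computation gives a reaction energy that comes to -37.1 kcal/mol between the path's two minima, where the products lie together as one complex. At this level and between these minima, the driving force is larger than the modest one that the forecaster expected. Attack of N3 at C2 meets a barrier that comes to 22.6 kcal/mol. The blind forecast of 33.0 kcal/mol for the barrier lay 10.4 kcal/mol too high. The start is one located arrangement of the partners, in one conformer, which need not be the lowest.

Next come the two bonds that change. The charges and the Wiberg bond orders are from GFN2-xTB. The saddle point carries a bond order of 0.53 for C2-N3 at the transition state and a bond order of 0.87 for C2-Cl8. The new bond appears as C2-N3 at 1.42 Å at the product end of the path and C2-N3 at 1.81 Å in the transition state. The forecast of 1.85 Å for C2-N3 proved 0.04 Å too long. For the bond that breaks, the computed structures have a C2-Cl8 separation of 1.73 Å at the path's reactant end and C2-Cl8 at 1.82 Å at the transition state. The guess of 2.20 Å for C2-Cl8 turned out 0.38 Å too long. The potential approximates ωB97M-V/def2-TZVPD. The energy of the saddle point was lowered by three tenths of a kcal/mol, to match DFT on related steps.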